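Start with the groups that sit on the reacting atoms in this reaction: `Cl[C:7]#[N+:9][N-:1]c1ccccc1.N#Cc1cccc([C:3]#[CH:5])c1>>N#Cc1cccc(-[c:3]2[n:1](-c3ccccc3)[n:9][c:7](Cl)[cH:5]2)c1`. In the left-hand molecule, C7 carries a chlorine, N1 carries a phenyl ring, and N9 stands between these two atoms. In the other molecule, C5 is the alkyne end with its one hydrogen, while C3 carries a benzene ring with a cyano group in the meta position. The step drawn here, read from left to right, is a 1,3-dipolar cycloaddition of a nitrile imine to an alkyne. Partner A is `Cl[C:7]#[N+:9][N-:1]c1ccccc1`, which bears N1, C7 and N9, and partner B is `[CH:5]#[C:3]c1cccc(C#N)c1`, which bears C3 and C5. Which bonds have to form? Two of them, C7-C5 and N1-C3, and the product carries a ring of five atoms.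

What should you expect from the structures alone? The forecaster reasoned that the occupied orbital of partner A has its largest lobe on C7. It reasoned that the empty orbital of partner B is largest on C5. That pairing should put C7-C5 further along than N1-C3 at the transition state, with a shorter distance and a larger share of its final bond order. The forecaster reasoned that the cyano-bearing ring and the chlorine on C7 would keep the barrier down.

Now go to the transition state, where the reacting atoms form a ring of five atoms. How long are the two new contacts there? The optimised structure has 2.30 Å for C7-C5 and 2.81 Å for N1-C3 at the transition state. For the carbon-carbon contact, the forecast of 2.15 Å for C7-C5 proved 0.15 Å too short, which counts as a hit. The forecast of 2.55 Å for N1-C3 proved 0.26 Å too short.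

How far has each bond come? You need a yardstick for that: the charges are IAO charges and the bond orders are of Wiberg's kind, in the IAO basis, at B3LYP-D3(BJ)/def2-SVP. The bond order of C7-C5 at the transition state, 0.22, is larger than that of N1-C3, 0.09. C7-C5 has covered 16% of the way to its product bond order at the transition state, and N1-C3 has covered 7% of the way to its product bond order. Along the path N1-C3 lags behind C7-C5. On the sequence of the two bonds, the blind forecast that C7-C5 would be further along than N1-C3 at the transition state has the numbers leaning in its favour: they put C7-C5 ahead, though not by enough on every measure for a firm call. And the bonds already present in the partners? The same structure has a C5-C3 bond order of 2.61 at the transition state, a C7-N9 bond order of 2.01 and an N9-N1 bond order of 1.44. Where does the saddle point lie on the path? The saddle point is early: on average the two forming bonds stand at 12% of their change in bond order at the transition state. How many stages are there? The path has a single stage.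

Which partner gives electrons? Partner A has given up 0.05 e of charge at the transition state, and partner B has taken up 0.05 e of charge at the transition state. Now look at the frontier orbitals: the gap from the HOMO of partner B to the LUMO of partner A at B3LYP-D3(BJ)/def2-SVP, 4.7 eV, is larger than the gap from the HOMO of partner A to the LUMO of partner B at B3LYP-D3(BJ)/def2-SVP, 4.2 eV.

Before you read any energy, fix the convention: unless something else is named, barriers are counted from the separated molecules and given in electronic energy, in the gas phase, at ωB97M-V/def2-TZVP//B3LYP-D3(BJ)/def2-SVP. How high is the barrier, then? The calculation gives a barrier of 1.4 kcal/mol at ωB97M-V/def2-TZVP//B3LYP-D3(BJ)/def2-SVP in the gas phase, in electronic energy, above the separated molecules. The blind forecast of 9.5 kcal/mol for the barrier in electronic energy above the separated molecules at ωB97M-V/def2-TZVP//B3LYP-D3(BJ)/def2-SVP in the gas phase proved 8.1 kcal/mol too high. From the second starting point comes a barrier of 9.7 kcal/mol at ωB97M-V/def2-TZVP//B3LYP-D3(BJ)/def2-SVP in the gas phase, in electronic energy, above the complex of the two partners. What does it cost to bend each partner into shape? The electronic distortion energy of partner B at B3LYP-D3(BJ)/def2-SVP in the gas phase, 3.2 kcal/mol, is smaller than that of partner A, 5.8 kcal/mol. The calculation then has an electronic interaction energy of -13.5 kcal/mol between the two distorted partners at the transition state at B3LYP-D3(BJ)/def2-SVP in the gas phase. And where does the step end? It closes with a reaction energy of -116.2 kcal/mol at ωB97M-V/def2-TZVP//B3LYP-D3(BJ)/def2-SVP in the gas phase, in electronic energy, between the separate, relaxed molecules of the two sides.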